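`CC(C)[C:7](C)=[C:6]=O.COC[CH:9]=[O:1]`

The bonds to be made and broken are read off the labelled atoms C6, C7, C9 and O1 of the reaction as drawn: `CC(C)[C:7](C)=[C:6]=O.COC[CH:9]=[O:1]>>COC[C@@H:9]1[C@@:7](C)(C(C)C)[C:6](=O)[O:1]1`. As drawn, from left to right, this step is a [2+2] cycloaddition of a ketene with a carbonyl compound to a beta-lactone. On the left stands the ketene, whose C7 carries a methyl group and an isopropyl group and is doubly bonded to C6, which is doubly bonded to its own oxygen atom. Beside it stands methoxyacetaldehyde, whose C9 carries one hydrogen and a methoxymethyl group and is doubly bonded to O1. On the right stands one molecule, a lactone with a four-membered ring. Two bonds are new on the product side: C7-C9 forms between the substituted ketene carbon and the aldehyde carbon, and C6-O1 forms between the central ketene carbon and the aldehyde oxygen. Two double bonds are gone: C7-C6 drops to a single bond, and C9-O1 drops to a single bond. In the product, C7 carries the methyl group and the isopropyl group beside its ring bonds, and C9 carries the hydrogen and the methoxymethyl group beside its own. C6 is the carbonyl carbon of the lactone. Both C7 and C9 are drawn as stereocentres, each with a defined configuration. By reaction energy is meant the difference between the separate, relaxed molecules of the two sides; all energies are electronic energies in the gas phase; one set of geometries, optimised at B3LYP-D3(BJ)/def2-SVP, serves both levels. From M06-2X/def2-TZVP to ωB97M-V/def2-TZVP this step's reaction energy goes from -35.3 kcal/mol to -37.4 kcal/mol: the reaction energy shifts by -2.1 kcal/mol. Among the 383 steps counted for this class, the same change of level shifts the reaction energy by -1.7 kcal/mol in the median, by -2.2 kcal/mol to -1.2 kcal/mol in eight of ten; this step, one of those counted, lies inside that span. With a further step of this class in hand, take 1.7 kcal/mol off the value at M06-2X/def2-TZVP, and the result estimates that step's reaction energy at ωB97M-V/def2-TZVP, with a margin of 0.5 kcal/mol, that span's farthest reach from its median; such a margin covers the move from one level to the other and says nothing of the error left at the second. For this step the rule yields -35.3 kcal/mol less 1.7 kcal/mol, that is -37.0 kcal/mol, where ωB97M-V/def2-TZVP gives -37.4 kcal/mol, 0.4 kcal/mol away, inside the margin.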